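`C[C:4]([CH:5]=[CH2:9])=[CH2:2].c1csc([CH:6]=[O:1])c1`

Student: This reaction comes with two reaction energies; how do I get from one to the other?

Tutor: Start with the ring of six atoms in which the bonds change, C2, C4, C5, C9, C6 and O1, as the reaction draws it: `C[C:4]([CH:5]=[CH2:9])=[CH2:2].c1csc([CH:6]=[O:1])c1>>C[C:4]1=[CH:5][CH2:9][C@H:6](c2cccs2)[O:1][CH2:2]1`. The step drawn here, read from left to right, is a hetero-Diels-Alder reaction of a diene with a heterodienophile. On the left stands isoprene, `[CH2:9]=[CH:5][C:4](=[CH2:2])C`, whose double bonds are C4-C2 and C5-C9, with a methyl group on C4. Beside it stands thiophene carbaldehyde, `[O:1]=[CH:6]c1cccs1`, whose carbonyl group joins C6 to O1 by a double bond; C6 carries one hydrogen and the thiophene ring, attached at a carbon next to sulfur. On the right stands one molecule, `C[C:4]1=[CH:5][CH2:9][C@H:6](c2cccs2)[O:1][CH2:2]1`, a dihydropyran. Two bonds are new there: C9-C6 forms between the methylene end C9 and the carbonyl carbon, and C2-O1 forms between the methylene end C2 and the carbonyl oxygen. Three drawn double bonds are gone: C4-C2, C5-C9 and C6-O1 each drops to a single bond, and C5-C4 rises to a double bond. The methyl-bearing C4 is bonded to C2, the end that takes the oxygen, and the thiophene ring stands on C6, the carbon that takes C9. C6 is a stereocentre in the product, drawn with one configuration.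

Each reaction energy is the difference between the separate, relaxed molecules of the two sides: what the product side has, less what the reactant side has; the class is one in which two molecules become one; energies, geometries and harmonic frequencies alike come from B3LYP-D3(BJ)/def2-SVP, gas phase; each species counts as an ideal gas at 1 atm, 298.15 K. The electronic reaction energy of this step, -22.0 kcal/mol, becomes -3.8 kcal/mol in free energy: the correction amounts to +18.2 kcal/mol. Two molecules end as one, so free motion has turned into vibration: the entropy term alone comes to +14.5 kcal/mol; the remaining +3.7 kcal/mol of the correction comes from zero-point energy and thermal enthalpy. Whatever the class, over 22,021 computed steps in which two molecules become one, the largest with 28 non-hydrogen atoms, +18.1 kcal/mol is the median correction, and from +16.1 kcal/mol to +19.7 kcal/mol lie four in five; for a step whose class is not counted, that gives: electronic reaction energy plus 18.1 kcal/mol, margin 2.0 kcal/mol. That margin comes from the classes counted, most of them cycloadditions, and does not hold for every class: many steps that join two molecules add only about 15 kcal/mol. +18.7 kcal/mol is the median correction of 648 counted steps of this one class; four in five of them lie from +17.1 kcal/mol to +19.4 kcal/mol; this step lies inside that range. On a further step of the class the estimate of the reaction energy in free energy is its electronic reaction energy plus 18.7 kcal/mol, give or take 1.6 kcal/mol (how far that range reaches from its median); the margins told here describe the correction's spread, not the reaction energy's accuracy. For this step the count of molecules alone leads to -3.9 kcal/mol, the calculation to -3.8 kcal/mol: a gap of 0.1 kcal/mol, inside the count's margin of 2.0 kcal/mol. By the class's rule the estimate is -22.0 kcal/mol plus 18.7 kcal/mol, or -3.3 kcal/mol: a gap of 0.5 kcal/mol to the computed -3.8 kcal/mol, inside that rule's margin of 1.6 kcal/mol; here the coarser rule comes nearer.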